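Bonds to break in `c1cc(-c2ccncc2)cc([C:10]2=[CH:5][C:2](=[O:4])[C:8](=[O:7])[O:9]2)c1>>c1cc(-c2ccncc2)cc([C:10]([CH:5]=[C:2]=[O:4])=[O:9])c1.[C-:8]#[O+:7]`: O9-C8 and C8-C2, the two that hold C8 in the ring. Bonds to make between atoms that start out unbonded: none; every other connection in the products already stands in the reactant.

The step drawn here, read from left to right, is a loss of carbon monoxide from a furan-2,3-dione to an alpha-oxoketene.

The reactant is a ring of five atoms: O9, C10, C5, C2 and C8 in that order, with C8 joined back to O9. C2 and C8 are neighbouring carbonyl carbons. C2 bears O4 by a double bond, and C8 bears O7 by a double bond as well as the ring oxygen O9, which is also bonded to C10. C5 and C10 share the ring's carbon-carbon double bond. C5 carries one hydrogen. C10 carries the aryl group, a phenyl ring with a pyridine ring attached meta to C10, through the pyridine carbon para to the nitrogen. The phenyl and pyridine rings are drawn the same on both sides of the arrow.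

Once O9-C8 and C8-C2 are gone, C8 has O7 alone: C8-O7, a double bond in the reactant, is drawn as a triple bond in carbon monoxide, with the formal minus charge on C8 and the formal plus charge on O7. The remaining five-atom ring has opened into a chain. O9 stays on C10, and O9-C10 rises to a double bond, which gives a ketone carbon bearing the aryl group and C5. C5-C10 drops to a single bond. C2-C5 rises to a double bond, and C2 is now the ketene carbon, with O4-C2 drawn double on both sides of the arrow. C5 keeps its hydrogen.

The geometries come from B3LYP-D3(BJ)/def2-SVP; the barriers, electronic energies in the gas phase, count from the reactant at its lowest located minimum. From B3LYP-D3(BJ)/def2-SVP to ωB97M-V/def2-TZVP this step's barrier goes from 28.1 kcal/mol to 27.9 kcal/mol: by -0.2 kcal/mol. For that change the class's median is -0.5 kcal/mol over 219 steps computed alike; eight of ten lie between -2.4 kcal/mol and +0.3 kcal/mol; this step lies inside that span. A small median move, -0.5 kcal/mol: on a next step of this class computed alike allow for 1.9 kcal/mol around the barrier at B3LYP-D3(BJ)/def2-SVP with the median added: so near the sum came to the barrier at ωB97M-V/def2-TZVP in eight of ten or more of these steps. Held against this step: the sum, 27.6 kcal/mol, lies 0.3 kcal/mol from the barrier at ωB97M-V/def2-TZVP, 27.9 kcal/mol: inside the allowance.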